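`C[N:1]=[CH2:6].N[CH:7]=[O:8]`

The ring of reacting atoms at the saddle point has four members, N1, C7, O8 and C6, in the reaction `C[N:1]=[CH2:6].N[CH:7]=[O:8]>>C[N:1]1[CH:7](N)[O:8][CH2:6]1`. In this step, as in every member of its class, a carbon-nitrogen bond forms, a carbon-oxygen bond forms, a carbon-nitrogen double bond becomes a single bond and a carbon-oxygen double bond becomes a single bond; the members are steps that start from two molecules, all from a public data set and recomputed here. For the class it counts which bonds change and which of them share an atom, nothing else in the molecules; no member has more than 9 non-hydrogen atoms. One partner is `C[N:1]=[CH2:6]`, an imine: N1 carries a methyl group and is double-bonded to C6, a methylene end with two hydrogens. The other is `N[CH:7]=[O:8]`, formamide: C7 carries one hydrogen and an amino group and is double-bonded to O8, which bears nothing else. Neither molecule holds a ring or a formal charge. The pairing to keep straight: N1-C7 forms between the imine nitrogen and the carbonyl carbon, and C6-O8 forms between the methylene carbon and the carbonyl oxygen. In the same step, C7-O8 drops to a single bond and C6-N1 drops to a single bond. The product `C[N:1]1[CH2:6][O:8][CH:7]1N` is a saturated four-membered ring. In it, N1 is a tertiary amine nitrogen, O8 is an ether oxygen between two carbons, C7 bears two nitrogens, one oxygen and one hydrogen, and C6 bears one nitrogen, one oxygen and two hydrogens. One level throughout, B3LYP-D3(BJ)/def2-SVP, geometries and harmonic frequencies included; 298.15 K, ideal gases at 1 atm each; in this class two molecules meet at the saddle point; each barrier is taken from the separated molecules. The Gibbs free energy of activation is the electronic barrier plus the changes in zero-point energy and thermal enthalpy, plus the entropy term, which is minus the temperature times the change in entropy. This step's barrier is 45.1 kcal/mol in electronic energy and 58.7 kcal/mol in free energy: a correction of +13.6 kcal/mol. Two molecules become one unit at the saddle point, so free motion turns into vibration: the entropy term alone comes to +12.8 kcal/mol. Counted over 46 of the class's steps, the correction has a median of +14.1 kcal/mol; the middle four fifths reach from +12.8 kcal/mol to +15.1 kcal/mol; the step told here lies inside that range. The rule to carry over: electronic barrier plus 14.1 kcal/mol gives the barrier in free energy, within 1.3 kcal/mol for at least four in five counted steps. On this step the rule predicts 59.2 kcal/mol, the calculation finds 58.7 kcal/mol, 0.5 kcal/mol away, inside the margin.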